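Which bonds have to be made and broken in `CO[C:1](=[O:5])[CH-:9][N+:6]#[C:7]c1cc(F)cc(F)c1>>CO[c:1]1[o:5][c:7](-c2cc(F)cc(F)c2)[n:6][cH:9]1`, and what margin goes with a further step of this kind?

As drawn, from left to right, this step is a ring closure of a C-acyl nitrile ylide to an oxazole.

Begin at C7-O5: this is the one new bond, and no bond breaks outright. The other changes lie in bond order, read with the product written in localised bonds. C1-O5, the carbonyl double bond of the ester group, drops to a single bond. C7-N6 is a triple bond on the left and a double bond on the right. C9-C1 rises to a double bond.

The molecule on the left is an open chain with two formal charges. C9 carries the negative charge and one hydrogen, and it is bonded to N6 and to C1. N6 carries the positive charge and is triply bonded to C7. C1 is the carbonyl carbon of a methyl ester, and C7 bears a phenyl ring with fluorine at both meta positions.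

The molecule on the right is a neutral oxazole, a five-membered ring with no formal charge left. Its ring atoms run O5, C7, N6, C9, C1 and back to O5. O5 is now bonded to two carbons, C1 and C7. C1 is bonded to O5 inside the ring and to the methoxy oxygen outside it.

The comparison is of electronic energies in the gas phase; the two levels differ in how the energy is computed, not in the structures: the geometries are those of B3LYP-D3(BJ)/def2-SVP; by reaction energy is meant the difference between the reactant and the product, each at its lowest located minimum.

At B3LYP-D3(BJ)/def2-SVP this step's reaction energy is -25.1 kcal/mol; at ωB97M-V/def2-TZVP it is -32.5 kcal/mol: the reaction energy shifts by -7.4 kcal/mol.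

For this class (54 counted steps), shifts run from -8.7 kcal/mol to -6.6 kcal/mol in eight cases of ten, with a median of -7.9 kcal/mol; this step is among those counted and lies inside that span.

With a further step of this class in hand, the reaction energy at ωB97M-V/def2-TZVP is estimated as the one at B3LYP-D3(BJ)/def2-SVP less 7.9 kcal/mol, allowing 1.3 kcal/mol (how far that span reaches from its median); that margin is on the change of level alone.

Worked on this step, -25.1 kcal/mol less 7.9 kcal/mol makes -33.0 kcal/mol; at ωB97M-V/def2-TZVP the calculation gives -32.5 kcal/mol; the difference, 0.5 kcal/mol, is inside the margin; without the median shift the two values lie 7.4 kcal/mol apart.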